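Which groups sit on the reacting atoms? The step as drawn is `C/[C:9](=[CH:7]/[C:5](c1ccccc1Cl)=[O:2])[O:1][CH:8]=O>>C[C:9](/[CH:7]=[C:5](/c1ccccc1Cl)[O:2][CH:8]=O)=[O:1]`. C9 carries a methyl group. C7 carries one hydrogen and stands between C9 and C5. C5 carries a phenyl ring with a chlorine on the ring carbon next to the point of attachment. C8 carries one hydrogen and a second, unlabelled oxygen, doubly bound: it is the carbon of a formyl group.

What is the molecule on the left? In `C/[C:9](=[CH:7]/[C:5](=[O:2])c1ccccc1Cl)[O:1][CH:8]=O`, C9 and C7 are joined by a double bond, and O1 on C9 holds the formyl group by its single bond to C8. O2 is a ketone oxygen, doubly bound to C5. One end of the chain is an ester oxygen, then, and the other a ketone oxygen.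

What is the molecule on the right? In `C[C:9](=[O:1])/[CH:7]=[C:5](\[O:2][CH:8]=O)c1ccccc1Cl`, the formyl group stands on O2, which links C5 and C8 by single bonds. C5 and C7 are joined by a double bond. O1 is now the doubly bound oxygen of an acetyl group, made up of C9 and its methyl group.

As drawn, from left to right, this step is a 1,5-shift of an acyl group between the two oxygens of an enol ester of a 1,3-dicarbonyl compound.

Which bonds change? O2-C8 forms and O1-C8 breaks. These are the one bond made and the one bond lost, and C8 is the atom that changes partner. Along the chain, C5-C7 rises to a double bond and C9-O1 rises to a double bond, while O2-C5 drops to a single bond and C7-C9 drops to a single bond. Read from O1 to O2, the drawn sequence of single, double, single, double becomes double, single, double, single.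

Do the two ends of that chain bear the same groups? They differ. The O1 end has C9 with its methyl group, and the O2 end has C5 with its chlorinated aryl ring. Each carbon keeps its group from left to right, and C7 keeps its hydrogen.

How far have the two bonds at C8 come at the saddle point, and where does this step stand among its like?

Counted from the minimum at the reactant end of the path, the energies are electronic, at B3LYP-D3(BJ)/def2-SVP in the gas phase; how far a bond has come is measured by the share made of its change in Wiberg bond order from end to end of the path. 10.5 kcal/mol up to the saddle point, +0.3 kcal/mol from end to end of the path. The saddle point has O2-C8 at 1.67 Å (bond order 0.54) and O1-C8 at 1.67 Å (bond order 0.54). At the saddle point the two forming and breaking bonds have come 51% of their way on the mean; its class, 73 steps computed alike, has a median of 50%, with eight of ten from 49% to 51%: this step lies at the upper edge of that span, within a point of its end. These steps split at their median reaction energy, +0.3 kcal/mol: the half with the lower reaction energies has its saddle points at a median of 50%, the other half at 51%: within a point of each other: in this class the two halves do not part; this step is of the half with the lower reaction energies. Three classes, computed alike and ordered by their median reaction energies, each with that median and, behind it, the median of how far the bonds have come at its saddle points: 223 steps of the kind a 1,3-dipolar cycloaddition of a nitrone to an alkyne: -43.3 kcal/mol, 31%; 43 steps of the kind a 4 pi electrocyclic ring closure of a pentadienyl cation: -19.5 kcal/mol, 29%; this step's own class, 73 steps: +0.3 kcal/mol, 50%. A next step of this step's class has one point to allow for around the class's median: eight of ten or more of its steps keep within that.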